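The question is which bonds have to be made and broken in `C[S@:6](=O)[O:5][CH2:3][C:2](c1cccc(C#N)c1)=[CH2:9]>>C[S@@:6](=O)([CH2:9][C:2](c1cccc(C#N)c1)=[CH2:3])=[O:5]`, and what barrier that step has.

The step drawn here, read from left to right, is a [2,3] rearrangement of an allyl sulfinate to an allyl sulfone.

The bond to be made is C9-S6, and the bond to be broken is C3-O5. In the reactant, S6 bears a methyl group, an oxygen atom drawn with a double bond, and O5 drawn with a single bond. O5 is joined by a single bond to C3, a methylene carbon, and C3 is joined by a single bond to C2. C2 is an alkene carbon: it bears a phenyl ring with a cyano group in the meta position, and it has a double bond to C9, a methylene end. C9 has no bond to sulfur in the reactant, and S6 carries three groups there. In the product, S6 carries four groups: the methyl group, C9 on a single bond, and two oxygen atoms drawn with double bonds, one of which is O5. O5-S6 rises to a double bond. O5 has two bonded neighbours in the reactant and S6 alone in the product. C2-C3 rises to a double bond, which makes C3 the methylene end of the alkene in the product. C9-C2 drops to a single bond, and C9 stands between S6 and C2 as a methylene carbon. At the saddle point the reacting atoms form a ring of five atoms: S6, O5, C3, C2 and C9.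

As its zero a barrier has the reactant at its lowest located minimum; every barrier here is an electronic energy at B3LYP-D3(BJ)/def2-SVP; a solvent model enters by single points alone, on the geometries optimised in the gas phase. The barrier of this step is 35.8 kcal/mol in the gas phase, 31.9 kcal/mol in a conductor-like polarizable continuum model of acetonitrile, a shift of -3.9 kcal/mol with the change of medium. In the class as counted, 96 steps, the median shift of the barrier is -3.2 kcal/mol; eight of ten lie between -4.4 kcal/mol and -2.5 kcal/mol; this step belongs to those counted and lies within that span. When a further step of the class is taken up, the estimate of the barrier in the conductor-like model of acetonitrile is the value in the gas phase less 3.2 kcal/mol; the margin on that is 1.2 kcal/mol (so far does the span reach from its median); such a margin leaves the continuum model's own error aside. This step's barrier by the rule is 35.8 kcal/mol less 3.2 kcal/mol, which is 32.6 kcal/mol, and the calculation in the conductor-like model of acetonitrile has 31.9 kcal/mol; the two lie 0.7 kcal/mol apart, inside the margin; the barrier in the gas phase, left as it is, lies 3.9 kcal/mol from the value computed in the conductor-like model of acetonitrile.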